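`O=[C:3]=[CH2:9].COC(=O)OC[CH:1]=[O:8]`

The bonds to sort out here, C9-C1, C3-O8, C9-C3 and C1-O8, stand in this reaction: `O=[C:3]=[CH2:9].COC(=O)OC[CH:1]=[O:8]>>COC(=O)OC[C@@H:1]1[CH2:9][C:3](=O)[O:8]1`. As drawn, from left to right, this step is a [2+2] cycloaddition of a ketene with a carbonyl compound to a beta-lactone. The left side has two molecules. One is the parent ketene, `[CH2:9]=[C:3]=O`: C3 is double-bonded to C9 and to an outer oxygen, and C9 is a methylene end with two hydrogens. The other is an aldehyde, `COC(=O)OC[CH:1]=[O:8]`: C1 carries one hydrogen, is double-bonded to O8, and is attached to a methylene group that bears a methyl carbonate group through oxygen. The right side has one molecule, `COC(=O)OC[C@@H:1]1[CH2:9][C:3](=O)[O:8]1`, with a four-membered ring of three carbons and one oxygen. C9-C1 is a new bond, joining the ketene's methylene end to the aldehyde carbon. C3-O8 is a new bond too, joining the ketene's central carbon to the aldehyde oxygen. Neither of the old pairs comes apart: C9-C3 and C1-O8 each drop to a single bond. In the product, C3 bears a carbonyl oxygen outside the ring and C9 bears two hydrogens. C1 bears one hydrogen and the methylene of the carbonate side chain, which gives it four different groups, and the drawing shows one configuration there. Only the level of the energy changes: the geometries are those of B3LYP-D3(BJ)/def2-SVP; reaction energies are differences between the separate, relaxed molecules of the two sides; the energies are electronic, in the gas phase. At B3LYP/def2-SVP this step's reaction energy is -29.0 kcal/mol; at B3LYP-D3(BJ)/def2-SVP it is -32.9 kcal/mol: a shift of -3.9 kcal/mol. In this class, with 383 steps counted, the shift has a median of -5.6 kcal/mol, eight of ten from -7.2 kcal/mol to -4.3 kcal/mol; among those counted, this step lies over that span. For a further step in this class, the class's rule gives its reaction energy at B3LYP-D3(BJ)/def2-SVP as the one at B3LYP/def2-SVP less 5.6 kcal/mol, usually to within 1.6 kcal/mol, as far as that span reaches from the median; such a margin covers the move from one level to the other and says nothing of the error left at the second. Worked on this step, -29.0 kcal/mol less 5.6 kcal/mol makes -34.6 kcal/mol; the value computed at B3LYP-D3(BJ)/def2-SVP is -32.9 kcal/mol, a gap of 1.7 kcal/mol, outside the margin.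

How often such an estimate holds was counted on some computed cases of the class; for further cases it may hold less often.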